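`CO[C:7]1=[C:5](c2ccoc2)[C@@H:1]2CC[C@H:9]1[C:8]2=[O:6]`

C1-C8 and C9-C8 are the two bonds to break in `CO[C:7]1=[C:5](c2ccoc2)[C@@H:1]2CC[C@H:9]1[C:8]2=[O:6]>>CO[C:7]1=[CH:9]CC[CH:1]=[C:5]1c1ccoc1.[C-:8]#[O+:6]`. The step drawn here, read from left to right, is a cheletropic loss of carbon monoxide from a cyclic ketone to a diene. The reactant is a bicyclic ketone. Its carbonyl carbon C8 carries O6 and forms a one-atom bridge between C1 and C9, and each of those two bridgehead carbons bears one hydrogen. A chain of two methylene carbons links C1 and C9 on one side. On the other side, C1 is bonded to C5 and C9 to C7, and C5-C7 is drawn as a double bond. C1, C5, C7, C9 and the two methylene carbons make up a six-membered ring. C5 bears a furan ring, attached through a beta carbon, and C7 bears a methoxy group. The main organic product is a cyclohexadiene. With C8 gone from both bridgehead carbons, C1-C5 rises to a double bond and C7-C9 rises to a double bond, while C5-C7 drops to a single bond. The diene runs C1, C5, C7, C9: the furan ring and the methoxy group stand on its two inner carbons, and C1 and C9, each with one hydrogen, are its ends. The second product is carbon monoxide, in which C8-O6 rises to a triple bond, drawn with a negative formal charge on C8 and a positive one on O6. The zero of every barrier is the reactant at its lowest located minimum; the geometries are those optimised in the gas phase, and a solvent model enters by single-point energies on them; the barriers told here are electronic energies, all at B3LYP-D3(BJ)/def2-SVP. In the gas phase this step's barrier is 35.0 kcal/mol; in a conductor-like polarizable continuum model of toluene it is 36.2 kcal/mol, a shift of +1.2 kcal/mol with the change of medium. Looking at all 453 counted steps of this class, the same change of medium shifts the barrier by +1.1 kcal/mol in the median, and by +0.6 kcal/mol to +1.4 kcal/mol in eight of ten; this step belongs to those counted and lies within that span. Should a further step of the class come up, the estimate of the barrier in the conductor-like model of toluene is the value in the gas phase plus 1.1 kcal/mol, the margin being 0.5 kcal/mol, the span's greatest distance from the median; no error of a continuum model is in that margin, only the spread of the shift. This step's barrier by the rule is 35.0 kcal/mol plus 1.1 kcal/mol, which is 36.1 kcal/mol, while the conductor-like model of toluene gives 36.2 kcal/mol, so that 0.1 kcal/mol lies between the two, inside the margin; the barrier in the gas phase, left as it is, lies 1.2 kcal/mol from the value computed in the conductor-like model of toluene.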